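`C[S@@:1](=[O:2])[CH2:3][CH2:6]C=O>>C[S:1][OH:2].O=C[CH:6]=[CH2:3]`

`C[Si](C)(C)O[CH2:6][CH2:3][S@@:1](C)=[O:2]>>C[S:1][OH:2].C[Si](C)(C)O[CH:6]=[CH2:3]`

The two reactions drawn here belong to one class: read from left to right, each is a sulfoxide syn elimination.

A single group separates the two structures: C6 carries a formyl group in the formyl member and a trimethylsiloxy group in the trimethylsiloxy member. Each reactant is a methyl sulfoxide, in which S1 bears a methyl group, the oxygen O2 and the methylene carbon C3. C3 is bonded to C6, and C6 also bears the hydrogen H6. The bond changes are the same in both reactions: the bond H6-O2 forms, the bond H6-C6 breaks and the bond C3-S1 breaks. C6-C3 rises to a double bond, and S1-O2 drops to a single bond. The varied group sits directly on C6, a reacting atom whose bond to H6 breaks, and it is bonded to neither S1 nor O2. In the formyl member, the carbonyl carbon of the group is the atom joined to C6; in the trimethylsiloxy member, the oxygen of the group joins C6 to silicon. Each reaction turns one molecule into two. Both give methanesulfenic acid, in which S1 carries the methyl group and O2 carries the former H6. The second product keeps the varied group on the alkene: propenal from the formyl member, trimethylsiloxyethene from the trimethylsiloxy member.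

All barriers here are electronic energies from one level, B3LYP-D3(BJ)/def2-SVP; either member's barrier starts from the reactant at its lowest located minimum; the energies in both media rest on the geometries optimised in the gas phase; no lower barrier is named where the two lie within 1.0 kcal/mol. In the gas phase, the formyl member has a barrier of 13.7 kcal/mol and the trimethylsiloxy member one of 27.3 kcal/mol; the formyl member's is the lower by 13.6 kcal/mol. In a conductor-like polarizable continuum model of toluene the calculation gives 14.7 kcal/mol for the formyl member and 28.4 kcal/mol for the trimethylsiloxy member; the gap is 13.7 kcal/mol, and the lower barrier is the formyl member's. From the gas phase to the conductor-like model of toluene the formyl member's barrier moves by +1.0 kcal/mol and the trimethylsiloxy member's by +1.1 kcal/mol; with its sign, as the trimethylsiloxy member's barrier less the formyl member's, the gap reads +13.6 kcal/mol and then +13.7 kcal/mol: a move of 0.1 kcal/mol. With 74 pairs of 69 reactions of this class counted, the median size of a barrier's move is 1.0 kcal/mol, that of a gap's move 0.3 kcal/mol; 0.8 kcal/mol or less holds for eight of ten gaps; among the 59 pairs with a called gap in the gas phase the order is the same in the conductor-like model of toluene for 54, the other way round for none and too close to call for 5; this pair is one of those counted. If a further pair of this class is in question, the estimate of the gap in the conductor-like model of toluene is the gap in the gas phase, to within 0.8 kcal/mol in eight cases of ten; a single barrier is another matter: its median move, 1.0 kcal/mol, is at least twice the gap's, 0.3 kcal/mol; the 0.8 kcal/mol comes from the spread of the gaps' moves and holds nothing of the error of the continuum model. This pair's gap moves by 0.1 kcal/mol, within the 0.8 kcal/mol that eight of ten keep; and the order stands: the lower barrier is the formyl member's in the gas phase and in the conductor-like model of toluene.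

How often such an estimate holds was counted on some computed cases of the class; for further cases it may hold less often.

A basis as small as def2-SVP describes oxidised sulfur poorly. On the same geometries the more reliable ωB97M-V/def2-TZVP gives gas-phase barriers of 22.2 kcal/mol for the formyl member and 40.1 kcal/mol for the trimethylsiloxy member.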